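`FC(F)(F)[C:1]([CH:9]=[C:4]=[O:7])=[O:10].C1CC([CH:6]=[O:5])C1>>FC(F)(F)[C:1]1=[CH:9][C:4](=[O:7])[O:5][C@H:6](C2CCC2)[O:10]1`

`FC(F)(F)[C:1]([CH:9]=[C:4]=[O:7])=[O:10].CCC[CH:6]=[O:5]>>CCC[C@@H:6]1[O:10][C:1](C(F)(F)F)=[CH:9][C:4](=[O:7])[O:5]1`

Taken from left to right as drawn, the one reaction is a [4+2] cycloaddition of an alpha-oxoketene with a carbonyl compound to a 1,3-dioxin-4-one and so is the other.

One swap between the two drawings: the group on C6 is cyclobutyl in the cyclobutyl member and propyl in the propyl member. The rest is common to both reactions and gets written down once. Left-hand side: two separate molecules. One is the alpha-oxoketene, where C1 carries the trifluoromethyl group, has a double bond to O10 and a single bond to C9; C9 has a double bond to C4, and C4 a double bond to O7. The other is an aldehyde, with a double bond between C6 and O5. Right-hand side: one molecule with a six-membered ring. Going round that ring, the atoms are C1, C9, C4, O5, C6 and O10, with O7 outside it as the carbonyl oxygen on C4. Two new bonds close the ring: O10-C6 forms, and C4-O5 forms. O10-C1 drops to a single bond, C9-C4 drops to a single bond, and C6-O5 drops to a single bond. C1-C9 rises to a double bond. No bonded pair of the left-hand side comes apart. The varied group is attached directly to C6, an atom whose bonds change: on the left-hand side C6 is the aldehyde carbon, on the right-hand side it is the ring carbon between O5 and O10. In the cyclobutyl member the attachment is through a carbon of the four-membered ring, in the propyl member through the end carbon of the chain. The atoms of each group further off have no part in the bond changes.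

What is compared throughout is the electronic reaction energy in the gas phase; either member's reaction energy is a difference between the separate, relaxed molecules of the two sides: right-hand side less left-hand side; structures are not part of the comparison: reactants and products are those optimised at B3LYP-D3(BJ)/def2-SVP for both levels; lower means further towards the negative; at 1.0 kcal/mol or less apart, two reaction energies are too close to call.

For the reaction energy at B3LYP/def2-SVP the calculation returns -25.3 kcal/mol for the cyclobutyl member and -27.9 kcal/mol for the propyl member: a difference of 2.6 kcal/mol, and the propyl member lies lower.

At B3LYP-D3(BJ)/def2-SVP the reaction energy of the cyclobutyl member is -32.6 kcal/mol and that of the propyl member -32.9 kcal/mol; the two differ by 0.3 kcal/mol: too close to call.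

The propyl member's reaction energy less the cyclobutyl member's equals the energy of an exchange on paper, in which the propyl member's reaction runs forwards and the cyclobutyl member's backwards.

Putting B3LYP-D3(BJ)/def2-SVP in place of B3LYP/def2-SVP shifts the cyclobutyl member's reaction energy by -7.3 kcal/mol and the propyl member's by -5.0 kcal/mol; the difference reads -2.6 kcal/mol at B3LYP/def2-SVP and -0.3 kcal/mol at B3LYP-D3(BJ)/def2-SVP and so changes by 2.3 kcal/mol.

From 468 reactions of this class 824 pairs were formed and counted: a pair's difference changes by a median of 0.5 kcal/mol, against 5.6 kcal/mol for a reaction energy alone, both as sizes; in eight pairs out of ten the change is 1.1 kcal/mol or less; for the 568 pairs that can be ranked at B3LYP/def2-SVP, the ranking at B3LYP-D3(BJ)/def2-SVP is the same in 499, reversed in 1 and too close to call in 68; that count includes this pair.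

If the pair is a new one of this class, the difference at B3LYP/def2-SVP is kept as the estimate at B3LYP-D3(BJ)/def2-SVP, with 1.1 kcal/mol either way covering eight cases out of ten; the lower member stays the lower in 499 of 568 pairs that can be ranked; for a single reaction energy the median shift is 5.6 kcal/mol, two times the difference's 0.5 kcal/mol or more; whether either level is right in itself, these counts do not say.

This pair's own difference changes by 2.3 kcal/mol between the two settings, outside the rule's 1.1 kcal/mol; the ranking that can be given at B3LYP/def2-SVP, with the propyl member lower, is too close to call at B3LYP-D3(BJ)/def2-SVP.

How often such an estimate holds was counted on some computed cases of the class; for further cases it may hold less often.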